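The ring of atoms in which the bonds change can be read from the reaction as drawn: `C/[CH:6]=[CH:3]/[CH:1]=[CH:2]/C.CC(=O)OC[CH:8]=[O:5]>>CC(=O)OC[C@@H:8]1[C@H:6](C)[CH:3]=[CH:1][C@H:2](C)[O:5]1`. The step drawn here, read from left to right, is a hetero-Diels-Alder reaction of a diene with a heterodienophile. The reactants are an open-chain diene, whose four carbons run C6, C3, C1, C2 with a methyl group on each end, and an aldehyde whose carbon C8 carries the acetoxymethyl group and whose oxygen is O5. At the saddle point these six reacting atoms form a ring, and its shape is endo, with acetoxymethyl as the reference group.

Two bonds form, C6-C8 and C2-O5, and they join the two molecules at both ends of the diene. C3-C1 rises to a double bond. C6-C3 drops to a single bond, C1-C2 drops to a single bond, and C8-O5 drops to a single bond. The drawing gives the atoms and the bonds; the energies come from the calculation.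

The saddle point and the minima on both sides were optimised at B3LYP-D3(BJ)/def2-SVP in the gas phase, and that level is the geometry's own. Each other level in this discussion is a single point on those structures, with no new optimisation. Three questions are open. How high does the saddle point stand above the separated molecules? What energy lies between the two sides? How far does the barrier differ from one level to the next?

Unless something else is named, an energy here is an electronic energy at B3LYP-D3(BJ)/def2-SVP in the gas phase and a barrier is counted from the separated molecules. For the height of the saddle point, the calculation arrives at a barrier that comes to 17.1 kcal/mol above the separated molecules, in electronic energy at B3LYP-D3(BJ)/def2-SVP in the gas phase. Between the two sides lies a reaction energy that comes to -26.8 kcal/mol between the separate, relaxed molecules of the two sides, in electronic energy at B3LYP-D3(BJ)/def2-SVP in the gas phase.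

On those geometries, the first further level returns a barrier that comes to 25.4 kcal/mol above the separated molecules, in electronic energy at B3LYP/6-31G(d)//B3LYP-D3(BJ)/def2-SVP in the gas phase. The two sides are separated by a reaction energy that comes to -18.3 kcal/mol between the separate, relaxed molecules of the two sides, in electronic energy at B3LYP/6-31G(d)//B3LYP-D3(BJ)/def2-SVP in the gas phase. In electronic energy in the gas phase, the change from B3LYP-D3(BJ)/def2-SVP to B3LYP/6-31G(d)//B3LYP-D3(BJ)/def2-SVP raises the barrier, counted from the separated molecules, by 8.3 kcal/mol.

What does the second level give for the same two questions? The saddle point carries a barrier that comes to 22.1 kcal/mol above the separated molecules, in electronic energy at M06-2X/def2-TZVP//B3LYP-D3(BJ)/def2-SVP in the gas phase. Beside it stands a reaction energy that comes to -28.3 kcal/mol between the separate, relaxed molecules of the two sides, in electronic energy at M06-2X/def2-TZVP//B3LYP-D3(BJ)/def2-SVP in the gas phase. In electronic energy in the gas phase, the change from B3LYP-D3(BJ)/def2-SVP to M06-2X/def2-TZVP//B3LYP-D3(BJ)/def2-SVP raises the barrier, counted from the separated molecules, by 5.0 kcal/mol.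

The third level completes the set. On the same geometries, the calculation yields a barrier that comes to 17.8 kcal/mol above the separated molecules, in electronic energy at PBE0-D3(BJ)/def2-TZVP//B3LYP-D3(BJ)/def2-SVP in the gas phase. For the two sides it yields a reaction energy that comes to -29.1 kcal/mol between the separate, relaxed molecules of the two sides, in electronic energy at PBE0-D3(BJ)/def2-TZVP//B3LYP-D3(BJ)/def2-SVP in the gas phase. In electronic energy in the gas phase, the change from B3LYP-D3(BJ)/def2-SVP to PBE0-D3(BJ)/def2-TZVP//B3LYP-D3(BJ)/def2-SVP moves the barrier, counted from the separated molecules, by 0.7 kcal/mol: the two values count as about the same.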